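`C/[C:4](N)=[CH:3]\[CH:2]=[CH2:6]`

A methyl group and an amino group sit on C4, one end of the open chain in `C/[C:4](N)=[CH:3]\[CH:2]=[CH2:6]>>C[C@:4]1(N)[CH2:6][CH:2]=[CH:3]1`. The class of this step gathers steps that start from one molecule, drawn from a public data set and recomputed alike, in each of which, as here, a carbon-carbon bond forms, a carbon-carbon single bond becomes a double bond and two carbon-carbon double bonds become single bonds. For the class it counts which bonds change and which of them share an atom, nothing else in the molecule; no member has more than 10 non-hydrogen atoms.

The reactant is a conjugated diene with a chain of four carbons, C4, C3, C2 and C6, in which the double bonds C4-C3 and C2-C6 are joined through the single bond C3-C2. C4 carries no hydrogen, and the methyl group is drawn on the same side of the C4-C3 double bond as C2, with the amino group on the opposite side. C3 and C2 each bear one hydrogen, and C6 is a methylene end. The new bond C4-C6 joins the two ends of the diene. C4-C3 drops to a single bond, C3-C2 rises to a double bond and C2-C6 drops to a single bond. At the saddle point the reacting atoms form a ring of four atoms.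

The product is a cyclobutene. C4 is now a saturated ring carbon and a stereocentre, with four different neighbours, and C6 is a ring methylene.

Both barriers are electronic energies in the gas phase, counted from the minimum at the reactant end of the path, on geometries from B3LYP-D3(BJ)/def2-SVP. This step's barrier reads 40.5 kcal/mol at B3LYP/def2-SVP and 39.8 kcal/mol at B3LYP-D3(BJ)/def2-SVP, a move by -0.7 kcal/mol. Eight of ten of the 388 steps of its class computed alike show a move between -1.2 kcal/mol and +0.1 kcal/mol, with a median of -0.5 kcal/mol: this step lies inside that span. In the median the class hardly moves, by -0.5 kcal/mol: what matters is the allowance; for a next step computed alike expect the barrier at B3LYP-D3(BJ)/def2-SVP within 0.7 kcal/mol of its barrier at B3LYP/def2-SVP plus the class's median: eight of ten or more of the counted steps lay inside. On this step itself the barrier at B3LYP/def2-SVP lies 0.7 kcal/mol from the one at B3LYP-D3(BJ)/def2-SVP; the median added brings it to 40.0 kcal/mol, 0.2 kcal/mol away: within the allowance. This step belongs to the 388 steps counted.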